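The drawing of the step, `COC(=O)[C:6]1=[CH:9][C@H:1]2C[C@@H](C3CC3)[C@@H:8]1[O:7][C:2]2=O>>COC(=O)[C:6]1=[CH:8][C@H](C2CC2)C[CH:1]=[CH:9]1.O=[C:2]=[O:7]`, places a methyl ester on C6, one of the two alkene carbons of the reactant, and a cyclopropyl group on the ring carbon bonded to C8.

The step drawn here, read from left to right, is a retro-Diels-Alder loss of carbon dioxide from the bicyclic adduct of a 2-pyrone and an alkene.

C6 carries no hydrogen, whereas C9, its partner in the double bond, carries one. C1 and C8 are the two bridgehead carbons, each with one hydrogen, and three bridges of two atoms join them. C9 and C6 form the alkene bridge. A methylene on C1 and the cyclopropyl-bearing carbon on C8 form the saturated bridge. C2 and O7 form the third bridge, in which C2 also bears a carbonyl oxygen.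

Two bonds break: C1-C2, between a bridgehead and the carbonyl carbon, and C8-O7, between the other bridgehead and the ring oxygen. The bridge of C2 and O7 departs as carbon dioxide, and O7-C2 rises to a double bond in that molecule. In the ring of six carbons, C1-C9 rises to a double bond, C6-C8 rises to a double bond, and C9-C6 drops to a single bond. The product ring is a cyclohexadiene in which C6 and C9 are the inner diene carbons and C1 and C8 the outer ones. The ester stands on the inner carbon C6. C1 and C8, stereocentres in the reactant, are alkene carbons in the diene.

The geometries are those optimised in the gas phase, and a solvent model enters by single-point energies on them; every barrier is taken from the reactant at its lowest located minimum; the barriers told here are electronic energies, all at B3LYP-D3(BJ)/def2-SVP.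

From a conductor-like polarizable continuum model of acetonitrile to the SMD (solvation model based on density) continuum model of acetonitrile this step's barrier goes from 31.5 kcal/mol to 31.7 kcal/mol; that makes a shift of +0.2 kcal/mol.

With 400 steps of this class counted, this change of model moves the barrier by +0.3 kcal/mol in the median; +0.1 kcal/mol to +0.4 kcal/mol covers eight of ten steps; this step belongs to those counted and lies within that span.

Should a further step of the class come up, the estimate of the barrier in the SMD model of acetonitrile is the value in the conductor-like model of acetonitrile plus 0.3 kcal/mol, the margin being 0.2 kcal/mol, the span's greatest distance from the median; the margin is as wide as the shift scatters in the class and says nothing of a model's accuracy; more than half of the median shift is margin here (0.2 kcal/mol of 0.3 kcal/mol): the direction carries to a further step, the size much less so.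

On the present step 31.5 kcal/mol plus 0.3 kcal/mol comes out at 31.8 kcal/mol; in the SMD model of acetonitrile the calculation finds 31.7 kcal/mol, a distance of 0.1 kcal/mol, inside the margin; had nothing been added, 0.2 kcal/mol would lie between the two.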